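The bonds to be made in `C/[N:4]=[N+:6](\C)[N-:3]C(=O)CC#N.CS[C:1]#[CH:8]>>CS[C:1]1=[CH:8][N:3](C(=O)CC#N)[N:6](C)[N:4]1C` are N4-C1 and N3-C8. The step drawn here, read from left to right, is a 1,3-dipolar cycloaddition of an azimine to an alkyne. The azimine is an open chain of three nitrogens, N4, N6 and N3. N4 carries a methyl group and is doubly bonded to N6, which carries a second methyl group and a formal positive charge. N3 carries the formal negative charge and a cyanoacetyl group, whose carbonyl carbon is bonded to N3 and whose methylene carbon links the carbonyl to the cyano group. The alkyne is terminal: C1 bears a methylsulfanyl group through its sulfur, and C8 bears one hydrogen. The product is a ring of five atoms, three nitrogens and two carbons, in the sequence C1, C8, N3, N6, N4. Of the bonds of the reactants, none is lost: N4-N6 drops to a single bond, and C1-C8, triple in the alkyne, is a double bond in the ring. All three ring nitrogens are formally neutral, each with three single bonds. The geometries come from B3LYP-D3(BJ)/def2-SVP and stay the same at both levels; reaction energies are differences between the separate, relaxed molecules of the two sides; the comparison is of electronic energies in the gas phase. From B3LYP-D3(BJ)/def2-SVP to B3LYP-D3(BJ)/def2-TZVP this step's reaction energy goes from -64.7 kcal/mol to -55.4 kcal/mol: the reaction energy shifts by +9.3 kcal/mol. For this class (413 counted steps), the shift has a median of +9.5 kcal/mol, eight of ten from +7.8 kcal/mol to +11.4 kcal/mol; this step is among those counted and lies inside that span. On a further step of the class, the reaction energy at B3LYP-D3(BJ)/def2-TZVP is estimated as the one at B3LYP-D3(BJ)/def2-SVP plus 9.5 kcal/mol, usually to within 1.9 kcal/mol, as far as that span reaches from the median; it is the shift's spread that the margin measures: how near either level comes to the true value is another matter. On this step: -64.7 kcal/mol plus 9.5 kcal/mol gives -55.2 kcal/mol; the value computed at B3LYP-D3(BJ)/def2-TZVP is -55.4 kcal/mol, a gap of 0.2 kcal/mol, inside the margin.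

How often such an estimate holds was counted on some computed cases of the class; for further cases it may hold less often.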